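The forecaster could see the structures and the bonds that change, and it could see no number of the calculation. The reaction as drawn is `c1ccc([N+:3](=[CH2:1])[O-:9])cc1.C[C:7]#[C:8]c1ncco1>>C[C:7]1=[C:8](c2ncco2)[CH2:1][N:3](c2ccccc2)[O:9]1`.

The step drawn here, read from left to right, is a 1,3-dipolar cycloaddition of a nitrone to an alkyne.

Partner A is `[CH2:1]=[N+:3]([O-:9])c1ccccc1`, which bears C1, N3 and O9, and partner B is `C[C:7]#[C:8]c1ncco1`, which bears C7 and C8. C1 carries two hydrogens and is double-bonded to N3, which also bears O9 and the phenyl ring. C7 bears the methyl group, C8 bears the oxazole ring, and a triple bond joins the two carbons. Two bonds form, C1-C8 and O9-C7, and the product holds a ring of five atoms.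

How high should the climb be? The forecaster reasoned that the stiff triple bond would cost energy as its substituents bend. It reasoned that partner A, with only hydrogens on C1, would be a reactive dipole. The forecaster judged the barrier from these two opposing points.

How long should the forming bonds be at the saddle point? The forecaster expected C1-C8 to be the shorter of the two since it mistook C1 for the more nucleophilic end toward the conjugated carbon C8; in a nitrone the more nucleophilic end is the oxygen. It expected O9-C7 to be longer and weaker at that point.

Where on the path should the saddle point lie? The forecaster argued that the alkyne would have to bend substantially. It concluded that the transition state would be central, roughly midway along the path.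

Now to the calculation, and to the shape of the path. The path has a single stage, and its transition state has a single imaginary frequency of 351i cm-1.

What are the distances across the two new contacts? The optimised saddle point has a C1-C8 distance of 2.17 Å at the transition state; the forecast of 2.20 Å for C1-C8 came out 0.03 Å too long, which counts as a hit. Next to that stands a C1-C8 distance of 1.51 Å at the product end of the path.

The carbon-oxygen contact comes next, with an O9-C7 distance of 2.18 Å at the transition state in the same structure; the forecast of 2.35 Å for O9-C7 came out 0.17 Å too long. The finished ring has an O9-C7 distance of 1.35 Å at the product end of the path.

How far have the bonds come at this point? For this question, charges are IAO charges and bond orders are Wiberg bond orders in the IAO basis, at B3LYP-D3(BJ)/def2-SVP. The bond order of C1-C8 at the transition state, 0.33, and that of O9-C7, 0.28, are about the same. Inside the partners, the same structure has C1-N3 with a bond order of 1.39 at the transition state, C8-C7 with a bond order of 2.34 and N3-O9 with a bond order of 1.21. In the imaginary mode, C1-C8 makes up 63% of the stretching of the two forming bonds in the imaginary mode, and O9-C7 makes up 37% of the stretching of the two forming bonds in the imaginary mode.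

What passes between the two molecules at the saddle point? In the calculation, partner A has given up 0.05 e of charge at the transition state, and partner B has taken up 0.05 e of charge at the transition state.

The progress of the new bonds can now be put in figures. C1-C8 has made 33% of its change in bond order at the transition state, and O9-C7 has made 26% of its change in bond order. The two forming bonds have made 29% of their change in bond order on average. The blind forecast that the transition state would be central does not hold: the transition state is early.

That leaves the energies. Unless something else is named, barriers are counted from the complex of the two partners and given in electronic energy, in the gas phase, at ωB97M-V/def2-TZVP//B3LYP-D3(BJ)/def2-SVP.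

What does the finished ring come to? The two ends of the path stand apart by a reaction energy of -50.4 kcal/mol in electronic energy between the minima at the two ends of the path at ωB97M-V/def2-TZVP//B3LYP-D3(BJ)/def2-SVP in the gas phase.

Does a surrounding medium move the climb? For the polar medium, going from the gas phase to the SMD (solvation model based on density) continuum model of acetonitrile at B3LYP-D3(BJ)/def2-SVP, in electronic energy, moves the barrier, counted from the complex of the two partners, by 0.3 kcal/mol: the two values count as about the same. For the other medium, going from the gas phase to the SMD (solvation model based on density) continuum model of toluene at B3LYP-D3(BJ)/def2-SVP, in electronic energy, moves the barrier, counted from the complex of the two partners, by 0.2 kcal/mol: the two values count as about the same.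

How high is the climb itself? Across the methods tried, with the saddle point and the minima on both sides kept as optimised at B3LYP-D3(BJ)/def2-SVP, the barrier in electronic energy above the complex of the two partners in the gas phase comes to 13.7 kcal/mol at B3LYP-D3(BJ)/def2-SVP, 15.4 kcal/mol at B3LYP-D3(BJ)/def2-TZVP, 15.7 kcal/mol at M06-2X/6-311+G(d,p), 16.2 kcal/mol at M06-2X/def2-TZVP and 15.3 kcal/mol at ωB97M-V/def2-TZVP. On that last figure, the blind forecast of 16.0 kcal/mol for the barrier in electronic energy above the complex of the two partners at ωB97M-V/def2-TZVP//B3LYP-D3(BJ)/def2-SVP in the gas phase came out 0.7 kcal/mol too high, which counts as a hit.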